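`Cl[C:3]#[N+:4][O-:6].COB(OC)[C:5]#[CH:8]>>COB(OC)[c:5]1[c:3](Cl)[n:4][o:6][cH:8]1`

`C[C:3]#[N+:4][O-:6].COB(OC)[C:5]#[CH:8]>>COB(OC)[c:5]1[c:3](C)[n:4][o:6][cH:8]1`

The two reactions shown share their class: either one, taken from left to right as drawn, is a 1,3-dipolar cycloaddition of a nitrile oxide to an alkyne.

Same in the chloro member and the methyl member: the alkyne, C5 triple-bonded to C8, with the dimethoxyboryl group on C5 and a hydrogen on C8. Left-hand side of each: that alkyne plus a separate nitrile oxide, a chain C3, N4, O6 with a triple bond between C3 and N4, a formal plus on N4 and a formal minus on O6. Right-hand side of each: one molecule, a ring of five atoms running C3, N4, O6, C8, C5, with the formal charges gone. New in that ring: C3-C5 and O6-C8, two bonds that form and close the ring. Gone: the triple bonds between C3 and N4 and between C5 and C8; both atom pairs remain joined as ring bonds. The one change of group: the chloro member has a chlorine on C3, the methyl member a methyl group on C3. On the left that group sits on the nitrile oxide carbon, on the right on the ring carbon bonded to N4 and C5; on both sides it stands directly on an atom whose bonds change.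

One definition serves both members: right-hand side less left-hand side, taken between the separate, relaxed molecules of the two sides; which member has the lower, that is the more negative, reaction energy is said only for differences above 1.0 kcal/mol; the same structures, optimised at B3LYP-D3(BJ)/def2-SVP, are used for both kinds of energy, and the harmonic frequencies come from that level; what is compared throughout is the reaction energy at B3LYP-D3(BJ)/def2-SVP in the gas phase; each free energy is that of ideal gases at 1 atm and 298.15 K; a product that is one molecule has less free motion than the two reactants had, and only the free energy counts that loss of entropy.

In electronic energy the chloro member shows a reaction energy of -88.1 kcal/mol, the methyl member one of -78.2 kcal/mol: the chloro member is lower in reaction energy by 9.9 kcal/mol.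

The reaction energies in free energy are -68.9 kcal/mol (the chloro member) and -60.0 kcal/mol (the methyl member): a difference of 8.9 kcal/mol, and the chloro member lies lower.

The methyl member's reaction energy less the chloro member's equals the energy of an exchange on paper, in which the methyl member's reaction runs forwards and the chloro member's backwards.

On going from electronic energy to free energy the reaction energy of the chloro member shifts by +19.2 kcal/mol, the one of the methyl member by +18.2 kcal/mol; the difference reads +9.9 kcal/mol in electronic energy and +8.9 kcal/mol in free energy and so changes by 1.0 kcal/mol.

The count for this class covers 245 pairs built from 172 reactions: the median sizes are 17.8 kcal/mol for the shift of a reaction energy and 0.7 kcal/mol for the change of a difference; in eight pairs out of ten the change stays at 1.3 kcal/mol or less; of 156 pairs with a lower member in electronic energy, that member is still the lower in free energy in 143, the other one in none, and the call is too close in 13; this pair is one of the pairs counted for the class.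

If a further pair from the class is to be judged, the difference in electronic energy serves as the estimate in free energy, to within 1.3 kcal/mol eight times out of ten; in 143 of the 156 ranked pairs the lower member stays the same; for a single reaction energy the median shift is 17.8 kcal/mol: at least twice a difference's 0.7 kcal/mol; the accuracy of the harmonic treatment is not what these counts test.

Held against that rule, this pair's difference changes by 1.0 kcal/mol, within the rule's 1.3 kcal/mol; in electronic energy as in free energy, the lower reaction energy belongs to the chloro member.

How often such an estimate holds was counted on some computed cases of the class; for further cases it may hold less often.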